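`COC(=O)[C:7]1=[CH:3][C@H:4]2[C@@H](C(=O)C(F)(F)F)C[C@@H:9]1[O:1][C:6]2=O`

Two bonds have to break, C4-C6 and C9-O1, in the step drawn as `COC(=O)[C:7]1=[CH:3][C@H:4]2[C@@H](C(=O)C(F)(F)F)C[C@@H:9]1[O:1][C:6]2=O>>COC(=O)[C:7]1=[CH:9]C[C@H](C(=O)C(F)(F)F)[CH:4]=[CH:3]1.O=[C:6]=[O:1]`. The step drawn here, read from left to right, is a retro-Diels-Alder loss of carbon dioxide from the bicyclic adduct of a 2-pyrone and an alkene. In the reactant `COC(=O)[C:7]1=[CH:3][C@@H:4]2[C:6](=O)[O:1][C@H:9]1C[C@@H]2C(=O)C(F)(F)F`, C6 is a carbonyl carbon bonded to C4 and to O1, and O1 is bonded to C9, so C6 and O1 form a two-atom bridge across a six-membered carbon ring. That ring also carries the ester group on C7 and the trifluoroacetyl group on the carbon next to C4. Once both bonds are gone, the bridge leaves as `O=[C:6]=[O:1]`, and O1-C6 rises to a double bond. In the ring, C3-C7 drops to a single bond, C4-C3 rises to a double bond and C7-C9 rises to a double bond, which gives `COC(=O)C1=CC[C@H](C(=O)C(F)(F)F)C=C1`.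

The drawing settles all of this, and it leaves a number open. How high is the barrier of this step, which kind of energy does that number belong to, and from which point is it counted? To fix the terms, what follows is electronic energy at ωB97M-V/def2-TZVP on geometries from B3LYP-D3(BJ)/def2-SVP in the gas phase wherever nothing else is named, with each barrier counted from the reactant at its lowest located minimum.

The bare saddle point stands at a barrier of 38.3 kcal/mol in electronic energy above the reactant at its lowest located minimum at ωB97M-V/def2-TZVP//B3LYP-D3(BJ)/def2-SVP in the gas phase. Zero-point energy enters next, and the count becomes a barrier of 35.6 kcal/mol in electronic energy with zero-point energy above the reactant at its lowest located minimum at ωB97M-V/def2-TZVP//B3LYP-D3(BJ)/def2-SVP in the gas phase. The enthalpy of activation is the difference in enthalpy between the transition state and the reactant, which puts the thermal energy of each on top of its electronic energy and zero-point energy. For this step the calculation reports a barrier of 36.0 kcal/mol in enthalpy above the reactant at its lowest located minimum at ωB97M-V/def2-TZVP//B3LYP-D3(BJ)/def2-SVP in the gas phase. Free energy comes next, with a barrier of 34.9 kcal/mol in free energy (harmonic, 1 atm) above the reactant at its lowest located minimum at ωB97M-V/def2-TZVP//B3LYP-D3(BJ)/def2-SVP in the gas phase. The standard state is the next setting to vary, and the other choice carries a barrier of 34.9 kcal/mol in free energy (harmonic, 1 M) above the reactant at its lowest located minimum at ωB97M-V/def2-TZVP//B3LYP-D3(BJ)/def2-SVP in the gas phase. Treating the low modes after Grimme brings a barrier of 35.2 kcal/mol in free energy (low modes after Grimme, 1 atm) above the reactant at its lowest located minimum at ωB97M-V/def2-TZVP//B3LYP-D3(BJ)/def2-SVP in the gas phase. The same treatment at the other standard state gives a barrier of 35.2 kcal/mol in free energy (low modes after Grimme, 1 M) above the reactant at its lowest located minimum at ωB97M-V/def2-TZVP//B3LYP-D3(BJ)/def2-SVP in the gas phase.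

Where does the count begin? Each barrier so far starts from the zero named above. The path itself opens at a minimum of its own, and the count from that point gives a barrier of 37.6 kcal/mol in electronic energy above the minimum at the reactant end of the path at ωB97M-V/def2-TZVP//B3LYP-D3(BJ)/def2-SVP in the gas phase.

The path closes with a reaction energy in electronic energy between the minima at the two ends of the path at ωB97M-V/def2-TZVP//B3LYP-D3(BJ)/def2-SVP in the gas phase that comes to -6.3 kcal/mol. The path also shows a reaction energy in electronic energy between the minima at the two ends of the path at B3LYP-D3(BJ)/def2-SVP in the gas phase that comes to -8.6 kcal/mol.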